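I start with the drawing: `O=[C:3]=[C:2](Br)Br.[CH:8]#[CH:5]>>O=[C:3]1[C:2](Br)(Br)[CH:5]=[CH:8]1`. C2 carries two bromine atoms. C3, next to it, carries the oxygen. C5 and C8 carry one hydrogen each. Two bonds form, C2-C5 and C3-C8. C2-C3 drops to a single bond. The triple bond C8-C5 is drawn double on the right. The drawn product has a four-membered ring.

The step drawn here, read from left to right, is a [2+2] cycloaddition of a ketene with an alkyne to a cyclobutenone.

What would the structures lead one to guess? The forecaster reasoned that the bromines pull electron density from the ketene, and it expected a better electrophile at C3 and a lower barrier than for the parent ketene. The forecaster judged acetylene less electron-rich than a substituted alkene, and it expected this to push the barrier up. The forecaster argued that two strong sigma bonds replace two pi bonds, and it expected the reaction to run downhill even after the cost of the ring. It also reasoned that the bromines at the forming C2-C5 bond would take away some of that energy.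

Now I need a height. I fix the convention: what follows is electronic energy at ωB97M-V/def2-TZVP on geometries from B3LYP-D3(BJ)/def2-SVP in the gas phase wherever nothing else is named, with each barrier counted from the separated molecules. The saddle point stands at a barrier in electronic energy above the separated molecules at ωB97M-V/def2-TZVP//B3LYP-D3(BJ)/def2-SVP in the gas phase that comes to 25.6 kcal/mol. On that height, the blind forecast of 25.0 kcal/mol for the barrier in electronic energy above the separated molecules at ωB97M-V/def2-TZVP//B3LYP-D3(BJ)/def2-SVP in the gas phase came out 0.6 kcal/mol too low, which counts as a hit.

I go on to the next kind of energy. Zero-point energy brings a barrier in electronic energy with zero-point energy above the separated molecules at ωB97M-V/def2-TZVP//B3LYP-D3(BJ)/def2-SVP in the gas phase that comes to 25.6 kcal/mol. Enthalpy brings a barrier in enthalpy above the separated molecules at ωB97M-V/def2-TZVP//B3LYP-D3(BJ)/def2-SVP in the gas phase that comes to 24.9 kcal/mol. Then I turn to free energy, where I write down a barrier in free energy (harmonic, 1 atm) above the separated molecules at ωB97M-V/def2-TZVP//B3LYP-D3(BJ)/def2-SVP in the gas phase that comes to 35.3 kcal/mol. Treating the low modes separately, I get a barrier in free energy (low modes after Grimme, 1 atm) above the separated molecules at ωB97M-V/def2-TZVP//B3LYP-D3(BJ)/def2-SVP in the gas phase that comes to 35.5 kcal/mol.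

One more choice remains. The standard state of a free energy fixes the concentration at which each dissolved molecule is counted, where the gas convention fixes a pressure. On the molar footing I get a barrier in free energy (harmonic, 1 M) above the separated molecules at ωB97M-V/def2-TZVP//B3LYP-D3(BJ)/def2-SVP in the gas phase that comes to 33.4 kcal/mol. With the low modes treated separately, that footing brings a barrier in free energy (low modes after Grimme, 1 M) above the separated molecules at ωB97M-V/def2-TZVP//B3LYP-D3(BJ)/def2-SVP in the gas phase that comes to 33.6 kcal/mol.

So far my zero has been the separated molecules. A second count is open to me. Here I read a barrier in electronic energy above the complex of the two partners at ωB97M-V/def2-TZVP//B3LYP-D3(BJ)/def2-SVP in the gas phase that comes to 28.1 kcal/mol. For the free energy I take a barrier in free energy (harmonic, 1 M) above the complex of the two partners at ωB97M-V/def2-TZVP//B3LYP-D3(BJ)/def2-SVP in the gas phase that comes to 31.8 kcal/mol. Counted from the complex of the two partners the barrier in electronic energy at B3LYP-D3(BJ)/def2-SVP in the gas phase is 3.5 kcal/mol higher than counted from the separated molecules. One caution: in a basis of this size each partner borrows the other's basis functions once the two are close, which lowers the complex and the transition state by a few kcal/mol against the separated molecules (basis-set superposition).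

Now I go to where the step leads. The path ends with a reaction energy in electronic energy between the minima at the two ends of the path at ωB97M-V/def2-TZVP//B3LYP-D3(BJ)/def2-SVP in the gas phase that comes to -48.9 kcal/mol. The smaller basis gives a reaction energy in electronic energy between the minima at the two ends of the path at B3LYP-D3(BJ)/def2-SVP in the gas phase that comes to -50.7 kcal/mol. The separate molecules give a reaction energy in electronic energy between the separate, relaxed molecules of the two sides at ωB97M-V/def2-TZVP//B3LYP-D3(BJ)/def2-SVP in the gas phase that comes to -51.4 kcal/mol. The blind forecast of -42.0 kcal/mol for the reaction energy in electronic energy between the separate, relaxed molecules of the two sides at ωB97M-V/def2-TZVP//B3LYP-D3(BJ)/def2-SVP in the gas phase came out 9.4 kcal/mol too high.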